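`CC(C)[C:6]1=[CH:5][C@:8](C)([C:9](C)=O)[CH:7]=[CH:4]1`

Take the bonds C9-C5 and C9-C8 in `CC(C)[C:6]1=[CH:5][C@:8](C)([C:9](C)=O)[CH:7]=[CH:4]1>>CC(C)[C:6]1=[CH:4][CH:7]=[C:8](C)[C@H:5]1[C:9](C)=O`: which one has to be made, and which one has to be broken? As drawn, from left to right, this step is a [1,5]-sigmatropic shift of an acyl group around a cyclopentadiene ring.

Start with the reactant and walk around its five-membered ring, which runs C8, C5, C6, C4, C7 and back to C8. What do you find on each atom? C8 is the one saturated ring carbon, and it bears a methyl group and an acetyl group, whose carbonyl carbon is C9. That makes C8 a quaternary stereocentre. C5 carries a hydrogen and C6 carries an isopropyl group, with a double bond between them. C4 and C7 each carry a hydrogen, and they also share a double bond. The two double bonds are linked through the single bond C6-C4.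

Now you can answer the question. C9-C8 breaks and C9-C5 forms. C8 and C5 are neighbours in the ring, so the acetyl group moves over by one ring position, and it keeps its methyl group and its oxygen throughout. What happens to the double bonds? C5-C6 drops to a single bond, and so does C4-C7, while C8-C7 and C6-C4 each rise to a double bond.

The ring of the product still has five carbons, and its new double bonds are C8-C7 and C6-C4. C5 is now the saturated ring carbon and the stereocentre, bearing a hydrogen and the acetyl group, and C8 now bears its methyl group as its one substituent.

Electronic energies in the gas phase, barriers from the reactant at its lowest located minimum; both levels on geometries from B3LYP-D3(BJ)/def2-SVP. The barrier of this step: 20.0 kcal/mol at B3LYP-D3(BJ)/def2-SVP; 23.3 kcal/mol at ωB97M-V/def2-TZVP; the move, +3.3 kcal/mol. Among the 136 steps of its class computed alike the median move is +2.2 kcal/mol; between 0.0 kcal/mol and +3.3 kcal/mol lie eight of ten: this step lies at the upper edge of that span. In eight of ten or more of these steps the class's median, added to the barrier at B3LYP-D3(BJ)/def2-SVP, gave the barrier at ωB97M-V/def2-TZVP to within 2.2 kcal/mol: on a next step of the class computed alike allow for that much. On this step itself 20.0 kcal/mol with the median added gives 22.2 kcal/mol, 1.1 kcal/mol from the 23.3 kcal/mol at ωB97M-V/def2-TZVP: within that allowance; taken as it is, the barrier at B3LYP-D3(BJ)/def2-SVP misses that at ωB97M-V/def2-TZVP by 3.3 kcal/mol; this step is itself among the 136 steps counted.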